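A: Read the drawing first: `CCOC(=O)/[C:2]([CH:6]=[CH2:9])=[CH:10]/[CH:11]=[CH:5]\[CH3:4]>>CCOC(=O)[C:2](=[CH:6]/[CH3:9])/[CH:10]=[CH:11]\[CH:5]=[CH2:4]`. The ester group stands on C2, which is bonded to C6 and C10. The methyl carbon C4 carries H4 and is bonded to C5. C9 is the methylene end of the vinyl group on C2.

B: How are those two ends linked?

A: Through the chain C4, C5, C11, C10, C2, C6, C9. H4-C9 forms and H4-C4 breaks. C4-C5, C11-C10 and C2-C6 each rise to a double bond. C5-C11, C10-C2 and C6-C9 each drop to a single bond.

A: The step drawn here, read from left to right, is a [1,7]-sigmatropic hydrogen shift.

B: What would one expect for the climb, from the structures alone?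

A: The forecaster pictured the chain coiled into a helix, with H4 passing between its ends in one concerted motion. The forecaster reasoned that a longer chain should twist easily, and that a strong carbon-hydrogen bond must still be stretched at the top. It thought the coiled triene would give up some planar conjugation. The forecaster expected these costs to set the barrier.

B: And the balance between the two sides?

A: The forecaster expected the two sides to lie close. It reasoned that each side keeps one monosubstituted, one disubstituted and one trisubstituted double bond, with the ester conjugated throughout. The forecaster expected a slightly downhill step, with the product a little more favourable in its branching.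

B: Now the energies.

A: Barriers are counted from the reactant at its lowest located minimum; unless something else is named they are given in electronic energy, in the gas phase, at ωB97M-V/def2-TZVP//B3LYP-D3(BJ)/def2-SVP. The calculation gives a 25.8 kcal/mol barrier in electronic energy above the reactant at its lowest located minimum at ωB97M-V/def2-TZVP//B3LYP-D3(BJ)/def2-SVP in the gas phase. The blind forecast of 27.0 kcal/mol for the barrier in electronic energy above the reactant at its lowest located minimum at ωB97M-V/def2-TZVP//B3LYP-D3(BJ)/def2-SVP in the gas phase was 1.2 kcal/mol too high, which counts as a hit.

B: Where else can the count start?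

A: The path's own end offers a 22.8 kcal/mol barrier in electronic energy above the minimum at the reactant end of the path at ωB97M-V/def2-TZVP//B3LYP-D3(BJ)/def2-SVP in the gas phase.

B: And with other methods on the same geometries?

A: The barrier in electronic energy above the reactant at its lowest located minimum in the gas phase, always with the saddle point and the minima on both sides as optimised at B3LYP-D3(BJ)/def2-SVP, comes to 20.7 kcal/mol at B3LYP-D3(BJ)/def2-SVP, 18.8 kcal/mol at PBE0-D3(BJ)/def2-SVP, 20.0 kcal/mol at PBE0-D3(BJ)/def2-TZVP, 23.2 kcal/mol at ωB97X-D/6-311+G(d,p) and 25.8 kcal/mol at ωB97M-V/def2-TZVP. In electronic energy in the gas phase, the change from B3LYP-D3(BJ)/def2-SVP to PBE0-D3(BJ)/def2-SVP//B3LYP-D3(BJ)/def2-SVP lowers the barrier, counted from the reactant at its lowest located minimum, by 1.9 kcal/mol. In electronic energy in the gas phase, the change from B3LYP-D3(BJ)/def2-SVP to PBE0-D3(BJ)/def2-TZVP//B3LYP-D3(BJ)/def2-SVP moves the barrier, counted from the reactant at its lowest located minimum, by 0.7 kcal/mol, which counts as about the same. In electronic energy in the gas phase, the change from B3LYP-D3(BJ)/def2-SVP to ωB97X-D/6-311+G(d,p)//B3LYP-D3(BJ)/def2-SVP raises the barrier, counted from the reactant at its lowest located minimum, by 2.5 kcal/mol.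

B: What does a surrounding medium do?

A: Going from the gas phase to a conductor-like polarizable continuum model of acetonitrile at B3LYP-D3(BJ)/def2-SVP, in electronic energy, moves the barrier, counted from the reactant at its lowest located minimum, by 0.4 kcal/mol, which counts as about the same. Going from the gas phase to the SMD (solvation model based on density) continuum model of acetonitrile at B3LYP-D3(BJ)/def2-SVP, in electronic energy, moves the barrier, counted from the reactant at its lowest located minimum, by 0.3 kcal/mol, which counts as about the same. Going from the gas phase to a conductor-like polarizable continuum model of toluene at B3LYP-D3(BJ)/def2-SVP, in electronic energy, moves the barrier, counted from the reactant at its lowest located minimum, by 0.2 kcal/mol, which counts as about the same. Going from the gas phase to the SMD (solvation model based on density) continuum model of toluene at B3LYP-D3(BJ)/def2-SVP, in electronic energy, moves the barrier, counted from the reactant at its lowest located minimum, by 0.0 kcal/mol, which counts as about the same.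

B: Where does the step lead?

A: The step delivers a -1.1 kcal/mol reaction energy in electronic energy between the minima at the two ends of the path at ωB97M-V/def2-TZVP//B3LYP-D3(BJ)/def2-SVP in the gas phase. The same ends carry a -0.7 kcal/mol reaction energy in electronic energy between the minima at the two ends of the path at B3LYP-D3(BJ)/def2-SVP in the gas phase. The calculation also has a -2.1 kcal/mol reaction energy in electronic energy between the separate, relaxed molecules of the two sides at ωB97M-V/def2-TZVP//B3LYP-D3(BJ)/def2-SVP in the gas phase. The blind forecast of -2.0 kcal/mol for the reaction energy in electronic energy between the separate, relaxed molecules of the two sides at ωB97M-V/def2-TZVP//B3LYP-D3(BJ)/def2-SVP in the gas phase was 0.1 kcal/mol too high, which counts as a hit.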